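The drawing carries everything I need to start with: `CC(C)[c:7]1[cH:12][cH:3][c:10]([O:8][CH2:13][CH:2]=[CH2:9])[cH:5][cH:6]1>>CC(C)[C:7]1=[CH:12][C@H:3]([CH2:9][CH:2]=[CH2:13])[C:10](=[O:8])[CH:5]=[CH:6]1`. On the left, O8 sits on ring carbon C10 and carries the allyl chain: methylene C13 on O8, then C2, then the terminal methylene C9. C3 and C5 are the two ring neighbours of C10, each with a hydrogen, and the isopropyl group sits on C7, para to C10. C12 lies between C3 and C7, C6 between C5 and C7. The ring has six carbons on both sides of the arrow. On the right, C3 holds its hydrogen and the allyl chain, now joined through C9; C10 is a carbonyl carbon with O8 on it; C13 is the terminal methylene of the alkene. C2 stays in the middle of the chain on both sides. So C3-C9 forms and O8-C13 breaks. Reading the rest off the drawing: C10-O8 rises to a double bond, C13-C2 rises to a double bond, C2-C9 drops to a single bond. In the ring, C12-C7 and C6-C5 rise to double bonds, and C3-C10, C3-C12, C10-C5 and C7-C6 drop to single bonds. As drawn, from left to right, this step is a Claisen-type [3,3]-sigmatropic rearrangement of an allyl vinyl or allyl aryl ether, sulfide or amine.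

Now the path, tracking C3-C9 and O8-C13. Unless the sentence names something else, read every energy as electronic energy at B3LYP-D3(BJ)/def2-SVP in the gas phase and every barrier as measured from the minimum at the reactant end of the path. The bond orders are of Wiberg's kind, in the IAO basis. Keep an eye on C3 and C9, and on O8 and C13: 3% into the stretch of the path in which the bonds change, the electronic energy at B3LYP-D3(BJ)/def2-SVP in the gas phase stands at 12.8 kcal/mol above the minimum at the reactant end of the path; C3-C9 is 2.62 Å long (bond order 0.04), O8-C13 is 1.49 Å long (0.88).

Where does the transition state lie? The transition state comes at 53% of the stretch of the path in which the bonds change. Is that saddle point early, central or late? Early or late is judged here by the bond orders: on average the two forming and breaking bonds have come 54% of their way at the transition state (early under 40%, late over 60%), which makes it central; the place on the way, in per cent of the stretch, is a second measure. How high does it stand? The saddle point carries a barrier of 33.8 kcal/mol in electronic energy above the minimum at the reactant end of the path at B3LYP-D3(BJ)/def2-SVP in the gas phase. Beside it goes a barrier of 39.5 kcal/mol in electronic energy above the minimum at the reactant end of the path at ωB97M-V/def2-TZVP//B3LYP-D3(BJ)/def2-SVP in the gas phase. The shape of the saddle point is a chair. The path has a single stage.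

Do O8-C13 and C3-C9 change together or one after the other? Along the path O8-C13 changes before C3-C9. At what point of the stretch has each bond made half of its change? O8-C13 has made half of its change by 39% of the stretch of the path in which the bonds change, and C3-C9 has made half of its change by 61% of that stretch.

Back to C3 and C9, O8 and C13: 99% into the stretch of the path in which the bonds change, the electronic energy at B3LYP-D3(BJ)/def2-SVP in the gas phase stands at 18.5 kcal/mol above the minimum at the reactant end of the path; C3-C9 is 1.64 Å long (bond order 0.87), O8-C13 is 2.52 Å long (0.04). The path goes on beyond the point at 99% of that stretch: the energy there is still 7.1 kcal/mol above the minimum at the product end of the path. The step carries a reaction energy of 11.4 kcal/mol in electronic energy between the minima at the two ends of the path at B3LYP-D3(BJ)/def2-SVP in the gas phase.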